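The reactant is a four-membered cyclic amide that carries a hydroxyl group on the ring carbon next to the carbonyl carbon; the product is an open chain with a formyl group on nitrogen and, past a methylene group, a carbon drawn with a negative charge and a double bond to a positively charged hydroxyl oxygen.

`O=[C:6]1NC[C@@H:2]1[OH:5]>>O=[CH:6]NC[C-:2]=[OH+:5]`

C6-H2 forms, C2-H2 breaks and C2-C6 breaks, and with the ring bond the four-membered ring opens.

Bond by bond, the Wiberg order (IAO basis, at B3LYP-D3(BJ)/def2-SVP) at the reactant end of the path, then at the transition state, then at the product end: C6-H2 0.00, 0.68, 0.89; C2-H2 0.92, 0.20, 0.00; C2-C6 0.89, 0.55, 0.01; O5-C2 1.00, 1.30, 1.45.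

H2 is the hydrogen on the hydroxyl-bearing ring carbon C2, and C2-C6 is the ring bond from that carbon to the carbonyl carbon; among the bonds that form or break the one furthest along at the transition state is C2-H2, which breaks, at 78% of its change in bond order; the one least far along is C2-C6, which breaks, at 39%.

In the mode that belongs to the single imaginary frequency of 424i cm-1 at the transition state, C2-H2 has the largest share of the stretching of the three forming and breaking bonds: 62%.

Atom by atom, the IAO charge, at B3LYP-D3(BJ)/def2-SVP, in e at the reactant end of the path, the transition state, the product end: O5 -0.52, -0.37, -0.36; C2 0.05, 0.08, -0.03; H2 0.12, 0.10, 0.07; C6 0.41, 0.31, 0.31.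

C6 is the carbonyl carbon of the amide, bonded to the ring nitrogen and, in the product, to the former H2 in the formyl group; the largest shift toward negative charge among the named atoms on the way to the transition state is C6's: 0.10 e.

O5 is the oxygen of the hydroxyl group, attached to C2 and standing outside the ring of three named atoms at the transition state; on the way to the transition state O5 has become more positive by 0.15 e: the largest such shift among the named atoms.

Added up over the changing bonds that end at one atom, the Wiberg orders at the reactant end of the path, at the transition state and at the product end come to: C6 (C6-H2 and C2-C6): 0.89, 1.23, 0.90, highest at the transition state.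

For the passage of H2 from the hydroxyl-bearing carbon to the carbonyl carbon with opening of the ring, the calculation gives an 80.8 kcal/mol barrier in electronic energy above the minimum at the reactant end of the path at ωB97M-V/def2-TZVP//B3LYP-D3(BJ)/def2-SVP in the gas phase.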